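`C[Si:3](C)(C)[C:1](c1ccc(Cl)cc1)=[O:2]`

Take the bonds that have to be made and broken, and find them by their labels, Si3, C1 and O2, in `C[Si:3](C)(C)[C:1](c1ccc(Cl)cc1)=[O:2]>>C[Si:3](C)(C)[O:2][C:1]c1ccc(Cl)cc1`. The step drawn here, read from left to right, is a 1,2-shift of silicon from carbon to oxygen in an acylsilane.

What do you have on the left? One neutral molecule, and its centre is C1, a carbonyl carbon with three neighbours: O2, joined to it by a double bond; Si3; and a benzene ring. That ring has six carbons and carries a chlorine atom para to C1. Si3 is the silicon of a trimethylsilyl group: beside C1 it bears three methyl groups, which makes four bonds at silicon. O2 is a terminal oxygen, bonded to C1 alone.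

Which bonds change? Si3-O2 forms, a new bond between the silicon and the carbonyl oxygen. Si3-C1 breaks, and with it goes the link between the silicon and the carbonyl carbon. C1-O2 drops to a single bond.

Does anything else change? Look over the rest of the drawing. The three methyl groups stay on Si3, the ring stays on C1, and the chlorine stays on the ring. No second molecule takes part, and both sides of the arrow have the same atoms.

What is new on the right? Si3 now bears O2 in place of C1, O2 has two neighbours, and C1 has two neighbours as well, O2 and the ring, which makes it a neutral carbene carbon as drawn.

B3LYP-D3(BJ)/def2-SVP, gas phase, for energies, geometries and harmonic frequencies alike; in this class one molecule passes through the saddle point, and both barriers count from the reactant at its lowest located minimum. Vibrations keep half a quantum each even at absolute zero: the zero-point energy; its change on the way to the saddle point goes into the barrier. The barrier goes from 35.2 kcal/mol in electronic energy to 34.1 kcal/mol with zero-point energy: by -1.1 kcal/mol. 81 reactions of the class are counted: their median correction is -0.7 kcal/mol, and four of five run from -1.1 kcal/mol to -0.4 kcal/mol. Taking 0.7 kcal/mol off the electronic barrier of each of these reactions gave the one with zero-point energy to within 0.4 kcal/mol in at least four cases in five: the margin to keep. For this reaction the median correction gives 34.5 kcal/mol, the computed barrier 34.1 kcal/mol: a gap of 0.4 kcal/mol, inside the margin.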